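The bonds to make and break are named by the labels in `[BH3-:3][NH3+:1].COc1ccc(/[N:9]=[CH:5]/C)cc1>>[BH2:3][NH2:1].COc1ccc([NH:9][CH2:5]C)cc1`. The step drawn here, read from left to right, is a transfer of two hydrogens from an amine borane to an imine. In the amine borane, B3 is joined to N1. B3 bears three hydrogens, H3 among them, and is drawn with a negative formal charge; N1 bears three hydrogens, H1 among them, and is drawn with a positive formal charge. The imine has its double bond between C5 and N9. C5 bears a methyl group and one hydrogen. N9 bears a benzene ring, and that ring has a methoxy group para to N9. H1 passes from N1 to N9: H1-N1 breaks and H1-N9 forms. H3 passes from B3 to C5: B3-H3 breaks and H3-C5 forms. C5-N9 drops to a single bond. In the drawn product from the amine borane, B3 and N1 each bear two hydrogens and carry no formal charge. In the other product, C5, its methyl group and its two hydrogens make up an ethyl group on N9. The structures are the gas-phase ones throughout, and a solvent model is laid on them in single-point calculations; barriers are told in electronic energy, at B3LYP-D3(BJ)/def2-SVP; barriers are heights above the separated molecules. From the gas phase to a conductor-like polarizable continuum model of toluene this step's barrier goes from 3.3 kcal/mol to 9.0 kcal/mol, a shift of +5.7 kcal/mol with the change of medium. Looking at all 117 counted steps of this class, eight of ten shifts lie from +3.7 kcal/mol to +6.1 kcal/mol, around a median of +5.2 kcal/mol; this step is one of the counted; it lies within that span. For a further step that belongs to this class, add 5.2 kcal/mol to its barrier in the gas phase to estimate the one in the conductor-like model of toluene, plus or minus 1.5 kcal/mol, the farthest that the span runs from its median; such a margin leaves the continuum model's own error aside. This step's barrier by the rule is 3.3 kcal/mol plus 5.2 kcal/mol, which is 8.5 kcal/mol; the barrier computed in the conductor-like model of toluene is 9.0 kcal/mol, a distance of 0.5 kcal/mol, inside the margin; without the 5.2 kcal/mol of the rule the gap is 5.7 kcal/mol. On the same geometries the more reliable ωB97M-V/def2-TZVP gives this step a gas-phase barrier of 10.5 kcal/mol.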